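`CC(C)/[CH:4]=[S+:1]/[O-:8].C/[CH:5]=[CH:2]\OC(F)(F)F`

Student: How does this pair of molecules become a ring, and how high is the barrier on the way?

Tutor: The bonds to make are C4-C2 and O8-C5, in the reaction drawn as `CC(C)/[CH:4]=[S+:1]/[O-:8].C/[CH:5]=[CH:2]\OC(F)(F)F>>CC(C)[C@@H:4]1[S:1][O:8][C@@H:5](C)[C@H:2]1OC(F)(F)F`. No bond is drawn as breaking outright. C4-S1 drops to a single bond, and C2-C5 drops to a single bond.

Now take each partner in turn. In `CC(C)/[CH:4]=[S+:1]/[O-:8]`, C4 carries the isopropyl group and a hydrogen, and it is double-bonded to S1. S1 bears a formal plus charge and holds O8, which bears a formal minus charge. In `C/[CH:5]=[CH:2]\OC(F)(F)F`, C5 and C2 share the double bond. C5 carries the methyl group, and C2 carries the trifluoromethoxy group through its oxygen. C4-C2 ties C4 to the carbon bearing the trifluoromethoxy group, and O8-C5 ties O8 to the carbon bearing the methyl group.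

In `CC(C)[C@@H:4]1[S:1][O:8][C@@H:5](C)[C@H:2]1OC(F)(F)F`, C4, S1, O8, C5 and C2 make up a five-membered ring, with S1 bonded to both C4 and O8, and C2 bonded to both C4 and C5. C4, S1 and O8 come from `CC(C)/[CH:4]=[S+:1]/[O-:8]`, and C5 and C2 come from `C/[CH:5]=[CH:2]\OC(F)(F)F`. The isopropyl group stays on C4, the methyl group on C5 and the trifluoromethoxy group on C2.

The step drawn here, read from left to right, is a 1,3-dipolar cycloaddition of a sulfine (a thiocarbonyl oxide) to an alkene. The transition state on this path is the exo one, taken with the methyl group as reference, and its reacting atoms form a ring of five atoms. The path runs in one stage.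

Two conventions now, for the numbers to come. What follows is electronic energy at B3LYP-D3(BJ)/def2-SVP in the gas phase wherever nothing else is named, with each barrier counted from the complex of the two partners. By bond order is meant the Wiberg bond order in the IAO basis.

The two new bonds are what to watch along the path, C4-C2 and O8-C5. Look at the gap between C4 and C2 and the gap between O8 and C5: at 4% of the stretch of the path in which the bonds change the electronic energy at B3LYP-D3(BJ)/def2-SVP in the gas phase is 10.0 kcal/mol above the complex of the two partners, with C4-C2 at 2.64 Å (bond order 0.06), O8-C5 at 2.59 Å (0.06).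

Where along this stretch does the transition state lie? The transition state comes at 47% of the stretch of the path in which the bonds change. Judged by how far the bond changes have come, the transition state is early.

How high is the barrier at that transition state? In the calculation it is a 19.0 kcal/mol barrier in electronic energy above the complex of the two partners at B3LYP-D3(BJ)/def2-SVP in the gas phase. Beside it stands a 26.1 kcal/mol barrier in electronic energy above the complex of the two partners at ωB97M-V/def2-TZVP//B3LYP-D3(BJ)/def2-SVP in the gas phase.

Now return to the two pairs of atoms, C4 with C2 and O8 with C5: at 97% of the stretch of the path in which the bonds change the electronic energy at B3LYP-D3(BJ)/def2-SVP in the gas phase is 21.1 kcal/mol below the complex of the two partners, with C4-C2 at 1.65 Å (bond order 0.94), O8-C5 at 1.61 Å (0.87). The point at 97% of that stretch is not the path's end: its energy stands 14.5 kcal/mol above the minimum at the product end of the path. The calculation gives a reaction energy of -35.6 kcal/mol in electronic energy between the minima at the two ends of the path at B3LYP-D3(BJ)/def2-SVP in the gas phase. A basis as small as def2-SVP describes oxidised sulfur poorly. This step's reaction energy is better taken from ωB97M-V/def2-TZVP, which on the same geometries gives -31.7 kcal/mol.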